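Read the labels in `OC[O:3][CH2:6][NH:1][CH3:4]>>OC[O:3][CH3:4].[NH:1]=[CH2:6]` and you have the bonds to make and break: C4-O3 forms, while C4-N1 and C6-O3 break. In this step a carbon-oxygen bond forms, a carbon-nitrogen bond breaks, a carbon-oxygen bond breaks and a carbon-nitrogen single bond becomes a double bond; the steps of its class, steps that start from one molecule, taken from two public data sets and computed anew, all share this pattern of bonds between the same elements. In the steps of one class the same bonds change and the same ones share an atom; the members have at most 10 non-hydrogen atoms.

What is the molecule you start from? It is one open chain without a charge, and you can read it from the hydroxyl end. A hydroxyl oxygen sits on a methylene carbon, and that carbon is bonded to the ether oxygen O3. O3 is bonded to the methylene carbon C6, C6 to the amine nitrogen N1, and N1 carries one hydrogen and the methyl carbon C4. Which ring belongs to the saddle point? There the reacting atoms C4, N1, C6 and O3 form a ring of four atoms. And what comes out? Two molecules do. In methoxymethanol, the new C4-O3 bond gives O3 a methyl group in place of its methylene neighbour. In methanimine, C6-N1 rises to a double bond, with two hydrogens on C6 and one on N1.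

In this class one molecule passes through the saddle point; level, geometries and harmonic frequencies: B3LYP-D3(BJ)/def2-SVP; an ideal gas, 298.15 K, 1 atm; barriers count from the minimum at the reactant end of the path. To reach a free energy of activation the electronic barrier is corrected for zero-point energy, for thermal enthalpy and, through minus the temperature times its change, for entropy. In electronic energy the barrier is 96.0 kcal/mol, in free energy 92.4 kcal/mol: this step's correction comes to -3.6 kcal/mol. Counted over 134 of the class's steps, the correction has a median of -2.9 kcal/mol; the middle four fifths reach from -4.4 kcal/mol to -1.5 kcal/mol; the step told here lies inside that range. On a further step of the class take 2.9 kcal/mol off the electronic barrier and keep a margin of 1.5 kcal/mol: that held in at least four of five counted steps. On this step the rule predicts 93.1 kcal/mol, the calculation finds 92.4 kcal/mol, 0.7 kcal/mol away, inside the margin.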